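`c1csc([C:9]#[N+:1][O-:2])c1.CCO[C:8]#[CH:7]`

Two bonds have to be made in this step, C9-C8 and O2-C7. Each joins an end of one partner to an end of the other. The reaction as drawn is `c1csc([C:9]#[N+:1][O-:2])c1.CCO[C:8]#[CH:7]>>CCO[c:8]1[c:9](-c2cccs2)[n:1][o:2][cH:7]1`.

As drawn, from left to right, this step is a 1,3-dipolar cycloaddition of a nitrile oxide to an alkyne.

In `c1csc([C:9]#[N+:1][O-:2])c1` the atoms C9, N1 and O2 form a linear-drawn chain. C9 carries the thiophene ring and is triple-bonded to N1, which bears a formal plus charge, while O2 bears a formal minus charge. In `CCO[C:8]#[CH:7]` the atoms C8 and C7 are joined by a triple bond. C8 carries the ethoxy group and C7 carries a hydrogen.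

Joining C9 to C8 and O2 to C7 closes a five-membered ring. Reading around it in `CCO[c:8]1[cH:7][o:2][n:1][c:9]1-c1cccs1` gives C9, N1, O2, C7, C8 and back to C9. The thiophene ring stands on C9, the ethoxy group stands on C8, and C7 keeps its hydrogen. C9-N1 and C8-C7 are drawn as triple bonds in the partners and as ring bonds in the new molecule. N1-O2 is kept, and it stands in the ring as well. Both charges of the drawn chain are gone from the new ring.

To follow this along the path, two conventions are needed. For the energies, unless something else is named, an energy here is an electronic energy at B3LYP-D3(BJ)/def2-SVP in the gas phase and a barrier is counted from the complex of the two partners. For the bonds, bond orders are Wiberg bond orders in the IAO basis.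

Where does the transition state lie?

The transition state lies at 24% of the stretch of the path in which the bonds change.

How far apart do C9 and C8, and O2 and C7, stand at the top of the climb?

Once 24% of the stretch of the path in which the bonds change lies behind, the electronic energy at B3LYP-D3(BJ)/def2-SVP in the gas phase has come to 19.0 kcal/mol above the complex of the two partners; C9-C8 measures 2.21 Å (bond order 0.25), O2-C7 measures 2.33 Å (0.21).

How high is that climb?

The calculation gives a 19.0 kcal/mol barrier in electronic energy above the complex of the two partners at B3LYP-D3(BJ)/def2-SVP in the gas phase. Right beside it stands a 21.8 kcal/mol barrier in electronic energy above the complex of the two partners at ωB97M-V/def2-TZVP//B3LYP-D3(BJ)/def2-SVP in the gas phase.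

How far have the bond changes come at the transition state?

Judged by how far the bond changes have come at the transition state, 20% on average (under 40% early, over 60% late), the transition state is early; the per cent of the stretch says where it lies on the way, which is another measure.

Along the path the bonds change in one stage.

What do C9-C8 and O2-C7 look like once the top of the climb lies well behind?

Once 76% of the stretch of the path in which the bonds change lies behind, the electronic energy at B3LYP-D3(BJ)/def2-SVP in the gas phase has come to 30.2 kcal/mol below the complex of the two partners; C9-C8 measures 1.59 Å (bond order 0.99), O2-C7 measures 1.79 Å (0.83).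

The path goes on beyond the point at 76% of that stretch: the energy there is still 45.2 kcal/mol above the minimum at the product end of the path. The step has a reaction energy that comes to -75.4 kcal/mol in electronic energy between the minima at the two ends of the path at B3LYP-D3(BJ)/def2-SVP in the gas phase.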